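What can be read off the drawn structures before any energy is named? In `C/[N+:7]([O-:9])=[N:3]/C(F)(F)F`, N7 carries a methyl group and O9, with a formal positive charge on N7 and a formal negative charge on O9. N7 is double-bonded to N3, and N3 carries the trifluoromethyl group. In `CO[CH:5]=[CH2:4]`, C5 carries the methoxy group and C4 is the methylene end of the double bond. The product `CO[C@@H:5]1[O:9][N:7](C)[N:3](C(F)(F)F)[CH2:4]1` has a five-membered ring, with the methoxy group on C5, next to O9, and the trifluoromethyl group on N3, next to C4. Two bonds form, N3-C4 and O9-C5. N3-N7 drops to a single bond, and C4-C5 drops to a single bond.

The transition state is endo, and at this saddle point the reacting atoms form a ring of five atoms. The saddle point and the minima on both sides were optimised at B3LYP-D3(BJ)/def2-SVP, and every other level is a single point on those geometries. A barrier is always a barrier at some level, and that leaves questions to settle. How high is this barrier at each level? How far does each value lie from the one at the geometry's own level?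

The level is B3LYP-D3(BJ)/def2-SVP in the gas phase and the energies are given in electronic energy, unless something else is named; a barrier is counted from the separated molecules. At the geometry's own level, the calculation finds a barrier in electronic energy above the separated molecules at B3LYP-D3(BJ)/def2-SVP in the gas phase that comes to 15.2 kcal/mol. What do the single points return? The first brings a barrier in electronic energy above the separated molecules at B3LYP/6-31G(d)//B3LYP-D3(BJ)/def2-SVP in the gas phase that comes to 21.4 kcal/mol. Next stands a barrier in electronic energy above the separated molecules at PBE0-D3(BJ)/def2-SVP//B3LYP-D3(BJ)/def2-SVP in the gas phase that comes to 15.3 kcal/mol. The third single point returns a barrier in electronic energy above the separated molecules at ωB97X-D/def2-SVP//B3LYP-D3(BJ)/def2-SVP in the gas phase that comes to 19.5 kcal/mol. Two levels remain, with one functional and two basis sets. The first of this pair yields a barrier in electronic energy above the separated molecules at M06-2X/6-31G(d)//B3LYP-D3(BJ)/def2-SVP in the gas phase that comes to 17.0 kcal/mol. The second has a barrier in electronic energy above the separated molecules at M06-2X/6-311+G(d,p)//B3LYP-D3(BJ)/def2-SVP in the gas phase that comes to 20.2 kcal/mol.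

And the reaction energy, level by level? The geometry's own level has a -27.3 kcal/mol reaction energy in electronic energy between the separate, relaxed molecules of the two sides at B3LYP-D3(BJ)/def2-SVP in the gas phase. The single points, in the same order, start with a -22.7 kcal/mol reaction energy in electronic energy between the separate, relaxed molecules of the two sides at B3LYP/6-31G(d)//B3LYP-D3(BJ)/def2-SVP in the gas phase. Then comes a -33.4 kcal/mol reaction energy in electronic energy between the separate, relaxed molecules of the two sides at PBE0-D3(BJ)/def2-SVP//B3LYP-D3(BJ)/def2-SVP in the gas phase. The third entry is a -33.1 kcal/mol reaction energy in electronic energy between the separate, relaxed molecules of the two sides at ωB97X-D/def2-SVP//B3LYP-D3(BJ)/def2-SVP in the gas phase. The pair closes the series with a -38.3 kcal/mol reaction energy in electronic energy between the separate, relaxed molecules of the two sides at M06-2X/6-31G(d)//B3LYP-D3(BJ)/def2-SVP in the gas phase, and then a -33.4 kcal/mol reaction energy in electronic energy between the separate, relaxed molecules of the two sides at M06-2X/6-311+G(d,p)//B3LYP-D3(BJ)/def2-SVP in the gas phase.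

How far, then, does each barrier stand from the value at the geometry's own level? Beginning with the first single point, set against B3LYP-D3(BJ)/def2-SVP, B3LYP/6-31G(d)//B3LYP-D3(BJ)/def2-SVP raises the barrier, counted from the separated molecules, by 6.2 kcal/mol, both in electronic energy in the gas phase. For the next level, set against B3LYP-D3(BJ)/def2-SVP, PBE0-D3(BJ)/def2-SVP//B3LYP-D3(BJ)/def2-SVP moves the barrier, counted from the separated molecules, by 0.1 kcal/mol, which counts as about the same, both in electronic energy in the gas phase. The third single point remains to be placed, and set against B3LYP-D3(BJ)/def2-SVP, ωB97X-D/def2-SVP//B3LYP-D3(BJ)/def2-SVP raises the barrier, counted from the separated molecules, by 4.3 kcal/mol, both in electronic energy in the gas phase. Turning to the pair, set against B3LYP-D3(BJ)/def2-SVP, M06-2X/6-31G(d)//B3LYP-D3(BJ)/def2-SVP raises the barrier, counted from the separated molecules, by 1.9 kcal/mol, both in electronic energy in the gas phase. And for the final level, set against B3LYP-D3(BJ)/def2-SVP, M06-2X/6-311+G(d,p)//B3LYP-D3(BJ)/def2-SVP raises the barrier, counted from the separated molecules, by 5.0 kcal/mol, both in electronic energy in the gas phase.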